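Bonds to make and break in `COc1cccc(/[N:7]=[CH:5]/[CH:6]=[CH:1]\[O:4][C:3](C)=O)c1>>COc1cccc([N:7](/[CH:5]=[CH:6]\[CH:1]=[O:4])[C:3](C)=O)c1`: N7-C3 forms, O4-C3 breaks. As drawn, from left to right, this step is a 1,5-shift of an acyl group from oxygen to nitrogen.

The reactant is one open chain hanging off a benzene ring. That ring carries a methoxy group and, meta to it, N7. The benzene ring and its methoxy group stay as drawn on both sides of the arrow. N7 is an imine nitrogen: it bears the aryl group, has no hydrogen, and is double-bonded to C5. C5 has one hydrogen and links to C6. C6 has one hydrogen and is double-bonded to C1. C1 has one hydrogen and bears O4, an oxygen with two single bonds, the second of them to C3. C3 is the acetyl carbon: beyond O4 it holds a methyl group and a carbonyl oxygen. The C6-C1 double bond is drawn cis, with C5 and O4 on the same side. Across the N7-C5 double bond, the aryl group and C6 are drawn trans.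

The acetyl group changes partner, from O4 to N7, and the chain between them reorganises as well. N7-C5 drops to a single bond. C5-C6 rises to a double bond. C6-C1 drops to a single bond. C1-O4 rises to a double bond.

The product holds neither the imine nor the ester. N7 now bears three carbons: the aryl carbon, C5 and C3. It is an amide nitrogen. O4 is now an aldehyde oxygen on C1, and the new C5-C6 double bond is drawn cis, with N7 and C1 on the same side.

Both barriers are electronic energies in the gas phase, counted from the reactant at its lowest located minimum, on geometries from B3LYP-D3(BJ)/def2-SVP. 12.0 kcal/mol at B3LYP-D3(BJ)/def2-SVP, 14.3 kcal/mol at B3LYP-D3(BJ)/def2-TZVP: this step's barrier moves by +2.3 kcal/mol between the two. Among the 64 steps of its class computed alike the median move is +1.7 kcal/mol; between +0.7 kcal/mol and +2.5 kcal/mol lie eight of ten: this step lies inside that span. In eight of ten or more of these steps the class's median, added to the barrier at B3LYP-D3(BJ)/def2-SVP, gave the barrier at B3LYP-D3(BJ)/def2-TZVP to within 1.0 kcal/mol: on a next step of the class computed alike allow for that much. For this step the sum is 13.7 kcal/mol and the barrier at B3LYP-D3(BJ)/def2-TZVP 14.3 kcal/mol: 0.6 kcal/mol apart, within the allowance.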